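Let us put the step on the board and read it slowly: `Oc1c2[C@H](NC(c3ccc(-[c:4]4[n:3][n:5][c:9]([n:10][n:6]4)C)cc3)=O)CCCc2sn1.[CH:8](=[CH2:7])OC>>[N:3]1=[N:5][C@@:9]2(C)[C@@H:8]([CH2:7][C@@:4]1([N:6]=[N:10]2)c1ccc(C(=O)N[C@H]2c3c(nsc3CCC2)O)cc1)OC`.

The forecaster thought that the tetrazine ring would act as the electron-poor partner through C4 and C9, and it expected the methyl vinyl ether to be the electron-rich partner. As drawn, the step is a cycloaddition of an alkene to a tetrazine, as far as the bicycle that still holds nitrogen. We read the drawing together. C4 carries the aryl ring and C9 carries the methyl group. C7 is the methylene end of the ether, and C8 carries the methoxy group. C4-C7 and C9-C8 are the two new bonds. In the product C4 and C9 are joined by three bridges: N3 and N5, N6 and N10, C7 and C8.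

The forecaster had the drawings, the changing bonds, the method and the questions, and no number. Let us follow its argument at an easy pace. The forecaster reasoned that the methoxy group would donate electron density into the alkene and make C7 the more nucleophilic end. It expected C7 to attack C4 and to give the shorter of the two new bonds at the saddle point. The forecaster argued that C4 should be the more electrophilic ring carbon because its aryl group bears a mildly withdrawing para amide. It thought that this aryl group could also delocalise developing charge. It judged that the aryl group should leave the approach of the methylene end unobstructed.

Then the other bond. The forecaster reasoned that both centres of C9-C8 are substituted, and that the methyl group should make C9 slightly less electrophilic. It argued that the oxygen should stabilise positive charge building on C8, so that this bond could stay the longer one. The forecaster expected a clear difference between the two lengths.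

On the height of the barrier, the forecaster reasoned that the donor should raise the frontier orbital of the alkene, and that the low-lying acceptor orbital of the ring should be well matched to it. It expected only limited activation from the methyl group and the conjugated aryl group. It judged that the attraction between the bound partners should add to the climb.

Now for the energies: the measure is gas-phase electronic energy, from the complex of the two partners. OrbMol v2 (a neural network potential) gave both geometries and energies. The potential was built to copy ωB97M-V/def2-TZVPD. Geometries and energies both carry a correction from a small network taught on similar steps at the potential's target DFT level. For this step we write down a barrier that comes to 22.2 kcal/mol. The blind forecast of 17.0 kcal/mol for the barrier lies 5.2 kcal/mol under the calculated value. Beside it on the board goes an energy of reaction of -10.1 kcal/mol, from one end of the path to the other. One arrangement and conformer of the partners was followed, and a lower one is not ruled out.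

Next we look at the bonds themselves, and GFN2-xTB gave the Wiberg bond orders and the charges. In the product N5-N3 and N6-N10 are double bonds, and C7-C8 is a single bond. Around C4 the saddle point shows a bond order of 1.17 for N3-C4 at the saddle and a bond order of 1.19 for C4-N6. Around C9 we read a bond order of 1.24 for C9-N5 and a bond order of 1.24 for C9-N10. The nitrogen bridges carry a bond order of 1.56 for N5-N3 and a bond order of 1.54 for N6-N10. The alkene carbons show a bond order of 1.43 for C7-C8. The two new bonds show a bond order of 0.41 for C4-C7 and a bond order of 0.26 for C9-C8. Between the partners, the substrate has taken up electron density at the transition state, and the methyl vinyl ether has given up electron density at the saddle point.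

For scale, we draw C4-C7 measuring 1.55 Å in the path's last minimum and C9-C8 measuring 1.56 Å at the product end of the path. Now we turn to the distances themselves, and the calculation finds C4-C7 of length 2.00 Å at the saddle point. The guess of 2.05 Å for C4-C7 is 0.05 Å longer than the calculated value. Across the ring we write C9-C8 measuring 2.20 Å in the transition state. The forecast of 2.40 Å for C9-C8 is 0.20 Å longer than the calculated value.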